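`CC[C:6](=[O:9])[CH-:2][N+:1]#[C:8]C#N`

Note to self: one saddle point, several barriers, keep them apart. Start with the drawing. C6 is a carbonyl carbon carrying an ethyl group, with O9 double-bonded to it. Its other neighbour is C2, a carbon with one hydrogen and a formal negative charge. C2 is attached to N1, which has the formal positive charge, and N1 is triple-bonded to C8. C8 carries the cyano group. So O9 and C8 are the two ends that have to meet.

The step as drawn: `CC[C:6](=[O:9])[CH-:2][N+:1]#[C:8]C#N>>CC[c:6]1[o:9][c:8](C#N)[n:1][cH:2]1`.

The step drawn here, read from left to right, is a ring closure of a C-acyl nitrile ylide to an oxazole.

The product is a five-membered ring holding one oxygen and one nitrogen, with the ethyl group and the cyano group still attached. C8-O9 is the one bond drawn as forming, C6-O9 drops to a single bond, N1-C8 drops from a triple to a double bond, and C2-C6 gains double-bond character.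

Open questions for these notes. How high is the saddle point above the reactant? How far does that number move when the level changes on the same structures? And when the surrounding medium changes? What energy separates the two ends of the path?

Convention first: what follows is electronic energy at ωB97M-V/def2-TZVP on geometries from B3LYP-D3(BJ)/def2-SVP in the gas phase, with each barrier counted from the reactant at its lowest located minimum, wherever nothing else is named. In the calculation, the climb to the saddle point comes out as a barrier of 1.7 kcal/mol at ωB97M-V/def2-TZVP//B3LYP-D3(BJ)/def2-SVP in the gas phase, in electronic energy, above the reactant at its lowest located minimum.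

That number belongs to one level and one medium. Now vary the level alone. Keeping the structures of the saddle point and of the minima on both sides as B3LYP-D3(BJ)/def2-SVP gave them, the barrier in electronic energy above the reactant at its lowest located minimum in the gas phase is 2.1 kcal/mol at B3LYP-D3(BJ)/def2-SVP, 3.5 kcal/mol at M06-2X/6-311+G(d,p), 2.3 kcal/mol at ωB97X-D/6-311+G(d,p), 2.6 kcal/mol at ωB97X-D/def2-SVP and 1.7 kcal/mol at ωB97M-V/def2-TZVP.

Taking the shifts against the geometry's own level one by one, in electronic energy in the gas phase, the change from B3LYP-D3(BJ)/def2-SVP to M06-2X/6-311+G(d,p)//B3LYP-D3(BJ)/def2-SVP raises the barrier, counted from the reactant at its lowest located minimum, by 1.4 kcal/mol. Next, in electronic energy in the gas phase, the change from B3LYP-D3(BJ)/def2-SVP to ωB97X-D/6-311+G(d,p)//B3LYP-D3(BJ)/def2-SVP moves the barrier, counted from the reactant at its lowest located minimum, by 0.2 kcal/mol: the two values count as about the same. Third, in electronic energy in the gas phase, the change from B3LYP-D3(BJ)/def2-SVP to ωB97X-D/def2-SVP//B3LYP-D3(BJ)/def2-SVP moves the barrier, counted from the reactant at its lowest located minimum, by 0.5 kcal/mol: the two values count as about the same.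

Last comes the medium, with the level held at the geometry's own. At B3LYP-D3(BJ)/def2-SVP, in electronic energy, a conductor-like polarizable continuum model of acetonitrile in place of the gas phase raises the barrier, counted from the reactant at its lowest located minimum, by 1.3 kcal/mol. On the same footing, at B3LYP-D3(BJ)/def2-SVP, in electronic energy, the SMD (solvation model based on density) continuum model of acetonitrile in place of the gas phase raises the barrier, counted from the reactant at its lowest located minimum, by 1.4 kcal/mol. Turning to the other solvent, at B3LYP-D3(BJ)/def2-SVP, in electronic energy, a conductor-like polarizable continuum model of toluene in place of the gas phase moves the barrier, counted from the reactant at its lowest located minimum, by 0.7 kcal/mol: the two values count as about the same. Likewise, at B3LYP-D3(BJ)/def2-SVP, in electronic energy, the SMD (solvation model based on density) continuum model of toluene in place of the gas phase moves the barrier, counted from the reactant at its lowest located minimum, by 1.0 kcal/mol: the two values count as about the same.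

Where does the step lead? The ring closure shows a reaction energy of -39.9 kcal/mol at B3LYP-D3(BJ)/def2-SVP in the gas phase, in electronic energy, between the minima at the two ends of the path. The path ends with a reaction energy of -51.6 kcal/mol at ωB97M-V/def2-TZVP//B3LYP-D3(BJ)/def2-SVP in the gas phase, in electronic energy, between the minima at the two ends of the path.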